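In `CO[C:8]([CH:3]=[CH2:1])=[CH2:5].CN(C)C(=O)[C:9]#[CH:4]>>CO[C:8]1=[CH:3][CH2:1][C:9](C(=O)N(C)C)=[CH:4][CH2:5]1`, the methoxy group sits on C8, an internal carbon of the four-carbon unit C1, C3, C8 and C5, and the dimethylamide group sits on C9, one end of the triple bond C9-C4. C1 and C5 are the two methylene ends of that unit, C3 carries one hydrogen, and C4 carries the terminal hydrogen of the alkyne. Two bonds form, C1-C9 and C5-C4, and a six-membered ring closes in the product. C3-C8 rises to a double bond, C1-C3 and C8-C5 drop to a single bond, and the triple bond C9-C4 drops to a double bond. The methoxy group stays on C8 and the dimethylamide group stays on C9, and these two ring carbons lie three bonds apart along either path round the ring.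

The step drawn here, read from left to right, is a Diels-Alder reaction with an alkyne as the dienophile. Turning an acyl group about its bond to the alkyne carbon can give more than one saddle point, and only one of them is given here, so its barrier is not shown to be the lowest; a check of eight reactions of amide, aldehyde, trifluoromethyl ketone and diester alkynes (b3lyp-d3bj with def2-svp, up to five starts each) found two to four, the two lowest about the same in height on six, close on two.

The forecaster reasoned that the methoxy group on C8 would raise the occupied frontier orbital of the diene and concentrate electron density at its terminal carbons. It reasoned that the amide carbonyl on C9 would lower the unoccupied orbital of the alkyne. From this pairing one would expect a favourable interaction between the two orbitals. Alkynes were thought to be somewhat less reactive dienophiles than comparably substituted alkenes. The forecaster judged the amide a weaker acceptor than an ester or aldehyde, and it expected this to push the barrier up. The forecaster mistakenly judged that C1 joining C9 was the less electronically favoured orientation (it is the favoured one, as it pairs the nucleophilic C5 with the electrophilic C4), and it expected a further addition to the barrier from that premise. The forecaster reasoned that the reaction should be exothermic, since a triple bond and two double bonds would be traded for two double bonds and two new sigma bonds.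

How high is the saddle point? The level is ωB97M-V/def2-TZVP//B3LYP-D3(BJ)/def2-SVP in the gas phase, the energies are given in electronic energy and a barrier is counted from the separated molecules, unless something else is named. The climb comes out as a 20.7 kcal/mol barrier at ωB97M-V/def2-TZVP//B3LYP-D3(BJ)/def2-SVP in the gas phase, in electronic energy, above the separated molecules. The blind forecast of 23.0 kcal/mol for the barrier in electronic energy above the separated molecules at ωB97M-V/def2-TZVP//B3LYP-D3(BJ)/def2-SVP in the gas phase proved 2.3 kcal/mol too high.

The same saddle point can be quoted at other levels on unchanged structures. Keeping the structures of the saddle point and of the minima on both sides as B3LYP-D3(BJ)/def2-SVP gave them, the barrier in electronic energy above the separated molecules in the gas phase is 14.1 kcal/mol at B3LYP-D3(BJ)/def2-SVP, 17.4 kcal/mol at M06-2X/6-31G(d), 20.5 kcal/mol at M06-2X/def2-TZVP, 21.0 kcal/mol at ωB97X-D/def2-TZVP and 20.7 kcal/mol at ωB97M-V/def2-TZVP. Set against the level that supplied the geometries, in electronic energy in the gas phase, the change from B3LYP-D3(BJ)/def2-SVP to M06-2X/6-31G(d)//B3LYP-D3(BJ)/def2-SVP raises the barrier, counted from the separated molecules, by 3.3 kcal/mol. In electronic energy in the gas phase, the change from B3LYP-D3(BJ)/def2-SVP to M06-2X/def2-TZVP//B3LYP-D3(BJ)/def2-SVP raises the barrier, counted from the separated molecules, by 6.4 kcal/mol. Likewise, in electronic energy in the gas phase, the change from B3LYP-D3(BJ)/def2-SVP to ωB97X-D/def2-TZVP//B3LYP-D3(BJ)/def2-SVP raises the barrier, counted from the separated molecules, by 6.9 kcal/mol.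

The step leads on to the ring. The path ends with a -55.2 kcal/mol reaction energy at ωB97M-V/def2-TZVP//B3LYP-D3(BJ)/def2-SVP in the gas phase, in electronic energy, between the minima at the two ends of the path. The geometry level gives a -55.3 kcal/mol reaction energy at B3LYP-D3(BJ)/def2-SVP in the gas phase, in electronic energy, between the minima at the two ends of the path. The separate molecules give a -64.9 kcal/mol reaction energy at ωB97M-V/def2-TZVP//B3LYP-D3(BJ)/def2-SVP in the gas phase, in electronic energy, between the separate, relaxed molecules of the two sides. The blind forecast of -50.0 kcal/mol for the reaction energy in electronic energy between the separate, relaxed molecules of the two sides at ωB97M-V/def2-TZVP//B3LYP-D3(BJ)/def2-SVP in the gas phase proved 14.9 kcal/mol too high.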